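Question: for the step `C[C@@H:7]1[CH:6]=[C:8](C(=O)C(F)(F)F)[CH2:5][S:4]1(=O)=O>>C/[CH:7]=[CH:6]\[C:8](C(=O)C(F)(F)F)=[CH2:5].O=[S:4]=O`, which bonds change, where along the path does the transition state lie, and how high is the barrier?

Two bonds have to break, C7-S4 and C5-S4, and no bond forms between atoms that are apart in the reactant. Three bonds between carbons change order as drawn: C7-C6 rises to a double bond, C8-C5 rises to a double bond, and C6-C8 drops to a single bond.

The reactant is a five-membered ring. Read around it, the ring runs from S4 to C5, C8, C6 and C7 and back to S4. S4 carries two oxygen atoms, each doubly bonded. C5 is a methylene carbon between S4 and C8. C8 and C6 share the ring's double bond, and C8 also carries a carbonyl group that bears a trifluoromethyl group. C7 carries a methyl group and one hydrogen, and it is a stereocentre. S4 leaves with its two oxygen atoms as sulfur dioxide, `O=S=O`, and C5, C8, C6 and C7 remain as the four-carbon chain of the diene `[CH2:5]=[C:8](/[CH:6]=[CH:7]\C)C(=O)C(F)(F)F`. C5 is then a methylene end, doubly bonded to C8, and C6 stands between C8 and C7. The methyl group and the carbonyl group stay on the atoms that carry them in the reactant.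

As drawn, from left to right, this step is a cheletropic loss of sulfur dioxide from a 3-sulfolene to a diene. The bond orders are of Wiberg's kind, in the IAO basis.

How many stages does the path have? Where does the transition state lie? At what point of the stretch in which the bonds change does each bond to S4 reach the midpoint of its change? How high is the barrier, and where does the product end stand against the reactant end?

Unless something else is named, an energy here is an electronic energy at B3LYP-D3(BJ)/def2-SVP in the gas phase, and a barrier is counted from the minimum at the reactant end of the path. Look at the two bonds that tie S4 into the ring: at 1% of the stretch of the path in which the bonds change the electronic energy at B3LYP-D3(BJ)/def2-SVP in the gas phase is 5.2 kcal/mol above the minimum at the reactant end of the path, with C7-S4 at 1.92 Å (bond order 0.67), C5-S4 at 1.85 Å (0.72).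

Next comes the shape of the whole path. The path has a single stage. Where, then, is the transition state? The transition state lies at 56% of the stretch of the path in which the bonds change. Judged by how far the bond changes have come, the transition state is late.

Each of the two bonds to S4 has its own midpoint to read. C7-S4 reaches half of its change at 42% of the stretch of the path in which the bonds change. C5-S4 reaches half of its change at 54% of that stretch.

The molecule at the transition state is the next thing to look at, with the distances from S4 to C7 and to C5 in view. At 56% of the stretch of the path in which the bonds change the electronic energy at B3LYP-D3(BJ)/def2-SVP in the gas phase is 23.5 kcal/mol above the minimum at the reactant end of the path, with C7-S4 at 2.48 Å (bond order 0.25), C5-S4 at 2.29 Å (0.36). The point at 56% of that stretch is not the path's end: its energy stands 20.2 kcal/mol above the minimum at the product end of the path. The calculation gives a reaction energy of 3.3 kcal/mol in electronic energy between the minima at the two ends of the path at B3LYP-D3(BJ)/def2-SVP in the gas phase.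

How high is the barrier on this path? The climb comes out as a barrier in electronic energy above the minimum at the reactant end of the path at B3LYP-D3(BJ)/def2-SVP in the gas phase that comes to 23.5 kcal/mol. Beside it stands a barrier in electronic energy above the minimum at the reactant end of the path at ωB97M-V/def2-TZVP//B3LYP-D3(BJ)/def2-SVP in the gas phase that comes to 38.5 kcal/mol. This step's reaction energy is better taken from ωB97M-V/def2-TZVP, which on the same geometries gives +15.6 kcal/mol.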